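`C[Si:1](C)(C)[N:5]1C[C@@H](C(F)(F)F)[C:2]1=[O:9]`

N5 of the reactant `C[Si:1](C)(C)[N:5]1C[C@@H](C(F)(F)F)[C:2]1=[O:9]` carries Si1, a silicon atom with three methyl groups, and right beside N5 stands C2, a carbonyl carbon with O9 as its oxygen. The product is `C[Si:1](C)(C)[O:9][C:2]1=[N:5]C[C@H]1C(F)(F)F`. The step drawn here, read from left to right, is a 1,3-shift of a silyl group from nitrogen to oxygen.

Each molecule holds a ring of four atoms. In the reactant, N5 is an amide nitrogen with three single bonds, to Si1, to C2 and to a methylene carbon of the ring. C2 has as its third neighbour the ring carbon that bears the trifluoromethyl group. O9 has C2 as its only neighbour in the reactant. On the product side the bond Si1-O9 is new and Si1-N5 is gone: Si1 passes from N5 to O9. O9 now bridges Si1 and C2 through two single bonds. N5-C2 rises to a double bond, and C2-O9 drops to a single bond. N5 bears no group outside the ring in the product, and its neighbours there are C2 and the methylene carbon. C2 has three neighbours in the product: N5, O9 and the carbon with the trifluoromethyl group.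

All energies are electronic energies in the gas phase; the geometries come from B3LYP-D3(BJ)/def2-SVP and stay the same at both levels; by reaction energy is meant the difference between the reactant and the product, each at its lowest located minimum. This step's reaction energy reads 6.2 kcal/mol at M06-2X/def2-TZVP and 7.4 kcal/mol at ωB97M-V/def2-TZVP: the reaction energy shifts by +1.2 kcal/mol. In this class, with 198 steps counted, the shift has a median of +0.9 kcal/mol, eight of ten from +0.5 kcal/mol to +1.4 kcal/mol; this step is among those counted and lies inside that span. Given a further step of the class, the reaction energy at ωB97M-V/def2-TZVP is estimated as the one at M06-2X/def2-TZVP plus 0.9 kcal/mol, allowing 0.5 kcal/mol, that span's farthest reach from its median; that margin is on the change of level alone. Applied to this step, the rule turns 6.2 kcal/mol into 7.1 kcal/mol (plus 0.9 kcal/mol); at ωB97M-V/def2-TZVP the calculation gives 7.4 kcal/mol, a gap of 0.3 kcal/mol, inside the margin.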